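The question is how high the barrier of the step `C/[C:7](C1OCCO1)=[S+:6]\[O-:1].COC(=O)[CH:2]=[CH2:8]>>COC(=O)[C@@H:2]1[C@@:7](C)(C2OCCO2)[S:6][O:1][CH2:8]1` stands, how long its forming bonds are at the transition state, and where on the path that transition state lies.

The forecaster could see the structures of both molecules, the bonds that change, the level of theory and the medium; it could see no number of the calculation. The step drawn here, read from left to right, is a 1,3-dipolar cycloaddition of a sulfine (a thiocarbonyl oxide) to an alkene. Partner A is `C/[C:7](=[S+:6]\[O-:1])C1OCCO1`, which bears O1, S6 and C7, and partner B is `[CH2:8]=[CH:2]C(=O)OC`, which bears C2 and C8.

Read off the drawing, partner A holds a chain of three reacting atoms, C7, S6 and O1, with a formal positive charge on S6 and a formal negative charge on O1. C7 carries a methyl group and a dioxolane ring. Partner B is an alkene whose inner carbon C2 carries the methyl ester group and whose outer carbon C8 is a methylene end. C7-C2 forms and O1-C8 forms, so a ring of five atoms closes: C7, S6, O1, C8 and C2. C7-S6 drops to a single bond, and C2-C8 drops to a single bond.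

The forecaster reasoned that the methyl and dioxolanyl groups on C7 would hinder the approach of C2. It expected C7-C2 to be still long at the transition state. It reasoned that O1 would act as the nucleophilic end of the dipole and that C8 would act as the electrophilic end of the alkene. It expected O1-C8 to be the shorter contact. The forecaster reasoned that two bonds developing with partial loss of the pi bonds should give a central transition state. It thought that the ester group on C2 would lower the orbital energy of the alkene and keep the barrier down. It expected the groups on C7 to raise the barrier slightly.

Begin at the saddle point, the structure on which the other answers hang. The optimised geometry has a single imaginary frequency of 430i cm-1, and the path runs in one stage. The two new contacts share that motion: of the stretching of the two forming bonds in the imaginary mode, C7-C2 makes up 45%, and of the stretching of the two forming bonds in the imaginary mode, O1-C8 makes up 55%.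

Take the contact between the two carbon ends of the new ring. The geometry shows C7-C2 at 2.36 Å at the transition state. The forecast of 2.35 Å for C7-C2 was 0.01 Å too short, which counts as a hit. The closed ring has C7-C2 at 1.57 Å at the product end of the path.

Next comes the contact between oxygen and carbon. Back at the saddle point, the calculation shows O1-C8 at 2.00 Å at the transition state. The forecast of 2.05 Å for O1-C8 was 0.05 Å too long, which counts as a hit. The product carries O1-C8 at 1.42 Å at the product end of the path.

How far has the bonding changed by this point? Charges are IAO charges and bond orders are Wiberg bond orders in the IAO basis, at B3LYP-D3(BJ)/def2-SVP. The two new contacts carry a C7-C2 bond order of 0.31 at the transition state and an O1-C8 bond order of 0.43. The three bonds inside the partners stand at a C7-S6 bond order of 1.31, a C2-C8 bond order of 1.44 and an S6-O1 bond order of 1.10. C7-C2 has covered 32% of the way to its product bond order, and O1-C8 has covered 43% of the way to its product bond order. The two forming bonds have made 38% of their change in bond order on average, and the structure has a synchronicity of 0.85 at the transition state. The blind forecast that the transition state would be central does not hold: the saddle point is early.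

Turn now to the energies. Unless something else is named, an energy here is an electronic energy at ωB97M-V/def2-TZVP on geometries from B3LYP-D3(BJ)/def2-SVP in the gas phase, and a barrier is counted from the separated molecules. This step's numbers are for its exo transition state. The orbitals of the separated molecules come before any contact between them. Partner A has the HOMO of partner A at -6.6 eV at B3LYP-D3(BJ)/def2-SVP and the LUMO of partner A at -2.0 eV at B3LYP-D3(BJ)/def2-SVP. Partner B has the HOMO of partner B at -7.6 eV at B3LYP-D3(BJ)/def2-SVP and the LUMO of partner B at -1.4 eV at B3LYP-D3(BJ)/def2-SVP. The gap from the HOMO of partner A to the LUMO of partner B at B3LYP-D3(BJ)/def2-SVP, 5.2 eV, is smaller than the gap from the HOMO of partner B to the LUMO of partner A at B3LYP-D3(BJ)/def2-SVP, 5.6 eV.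

Each partner changes shape on the way to the saddle point, and the two distorted partners then interact. The 18.2 kcal/mol of electronic energy to distort partner A, the 9.1 kcal/mol of electronic energy to distort partner B and the electronic interaction energy of -18.5 kcal/mol between them add up to the barrier of 8.8 kcal/mol in electronic energy above the separated molecules at B3LYP-D3(BJ)/def2-SVP in the gas phase.

Over the whole step, from the two molecules to the closed ring, the calculation arrives at a reaction energy in electronic energy between the separate, relaxed molecules of the two sides at ωB97M-V/def2-TZVP//B3LYP-D3(BJ)/def2-SVP in the gas phase that comes to -34.7 kcal/mol.

Solvent comes next, as a continuum around the molecules. Going from the gas phase to the SMD (solvation model based on density) continuum model of toluene at B3LYP-D3(BJ)/def2-SVP, in electronic energy, raises the barrier, counted from the separated molecules, by 1.8 kcal/mol. Going from the gas phase to the SMD (solvation model based on density) continuum model of acetonitrile at B3LYP-D3(BJ)/def2-SVP, in electronic energy, raises the barrier, counted from the separated molecules, by 2.5 kcal/mol.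

The remaining question is the height of the saddle point in the gas phase. Keeping the structures of the saddle point and of the minima on both sides as B3LYP-D3(BJ)/def2-SVP gave them, the barrier in electronic energy above the separated molecules in the gas phase is 8.8 kcal/mol at B3LYP-D3(BJ)/def2-SVP, 9.4 kcal/mol at B3LYP-D3(BJ)/6-31G(d), 20.4 kcal/mol at M06-2X/def2-TZVP, 18.0 kcal/mol at PBE0-D3(BJ)/def2-TZVP and 20.7 kcal/mol at ωB97M-V/def2-TZVP. The blind forecast of 16.0 kcal/mol for the barrier in electronic energy above the separated molecules at ωB97M-V/def2-TZVP//B3LYP-D3(BJ)/def2-SVP in the gas phase was 4.7 kcal/mol too low.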